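Question: how high is the barrier of the step `CC[C:6](=O)[O:9]/[CH:8]=[N:4]/C1OCCO1>>CC[C:6](=O)[N:4](C1OCCO1)[CH:8]=[O:9]`, and how far does that number differ from level to level on one set of structures?

The bond N4-C6 has to form and the bond O9-C6 has to break. As drawn, from left to right, this step is a Mumm rearrangement. Reading the labels, C6 is the carbonyl carbon of the propanoyl group, which is bonded to O9 in the reactant and to N4 in the product. C8 carries one hydrogen and stands between O9 and N4 on both sides. In the reactant it is joined to N4 by a double bond and to O9 by a single one. On the product side, C8-O9 rises to a double bond and C8-N4 drops to a single bond, which leaves a formyl group on N4. The five-membered ring with its two oxygen atoms stays attached to N4 on both sides, and N4 ends up bonded to three carbon atoms: C6, C8 and the ring carbon.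

Two questions are open. How high does the saddle point lie above the reactant? How much does that height depend on the level used for the energy?

The saddle point and the minima on both sides were optimised at B3LYP-D3(BJ)/def2-SVP, and every other level here is a single point on those structures. The level is B3LYP-D3(BJ)/def2-SVP in the gas phase, the energies are given in electronic energy and a barrier is counted from the reactant at its lowest located minimum, unless something else is named.

The optimised structures themselves give a 20.9 kcal/mol barrier in electronic energy above the reactant at its lowest located minimum at B3LYP-D3(BJ)/def2-SVP in the gas phase. The first single point yields a 24.3 kcal/mol barrier in electronic energy above the reactant at its lowest located minimum at B3LYP/6-31G(d)//B3LYP-D3(BJ)/def2-SVP in the gas phase. The second comes to a 21.2 kcal/mol barrier in electronic energy above the reactant at its lowest located minimum at B3LYP-D3(BJ)/def2-TZVP//B3LYP-D3(BJ)/def2-SVP in the gas phase. The third gives a 21.5 kcal/mol barrier in electronic energy above the reactant at its lowest located minimum at PBE0-D3(BJ)/def2-SVP//B3LYP-D3(BJ)/def2-SVP in the gas phase. The fourth arrives at a 23.4 kcal/mol barrier in electronic energy above the reactant at its lowest located minimum at ωB97M-V/def2-TZVP//B3LYP-D3(BJ)/def2-SVP in the gas phase. The fifth has a 22.6 kcal/mol barrier in electronic energy above the reactant at its lowest located minimum at ωB97X-D/6-311+G(d,p)//B3LYP-D3(BJ)/def2-SVP in the gas phase.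

Now the product, with the levels in the same order. The optimised structures give a reaction energy of -16.0 kcal/mol in electronic energy between the reactant and the product, each at its lowest located minimum at B3LYP-D3(BJ)/def2-SVP in the gas phase. The first single point yields a reaction energy of -10.5 kcal/mol in electronic energy between the reactant and the product, each at its lowest located minimum at B3LYP/6-31G(d)//B3LYP-D3(BJ)/def2-SVP in the gas phase. The second comes to a reaction energy of -12.4 kcal/mol in electronic energy between the reactant and the product, each at its lowest located minimum at B3LYP-D3(BJ)/def2-TZVP//B3LYP-D3(BJ)/def2-SVP in the gas phase. The third gives a reaction energy of -16.7 kcal/mol in electronic energy between the reactant and the product, each at its lowest located minimum at PBE0-D3(BJ)/def2-SVP//B3LYP-D3(BJ)/def2-SVP in the gas phase. The fourth arrives at a reaction energy of -12.2 kcal/mol in electronic energy between the reactant and the product, each at its lowest located minimum at ωB97M-V/def2-TZVP//B3LYP-D3(BJ)/def2-SVP in the gas phase. The fifth has a reaction energy of -15.0 kcal/mol in electronic energy between the reactant and the product, each at its lowest located minimum at ωB97X-D/6-311+G(d,p)//B3LYP-D3(BJ)/def2-SVP in the gas phase.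

The last part of the answer is the shift of each barrier against the level of the geometry, again in the same order. To begin, with B3LYP-D3(BJ)/def2-SVP as the reference, B3LYP/6-31G(d)//B3LYP-D3(BJ)/def2-SVP gives a barrier, counted from the reactant at its lowest located minimum, that is 3.4 kcal/mol higher, in electronic energy in the gas phase. Next, with B3LYP-D3(BJ)/def2-SVP as the reference, B3LYP-D3(BJ)/def2-TZVP//B3LYP-D3(BJ)/def2-SVP moves the barrier, counted from the reactant at its lowest located minimum, by no more than 0.3 kcal/mol, in electronic energy in the gas phase: the two values count as about the same. Then, with B3LYP-D3(BJ)/def2-SVP as the reference, PBE0-D3(BJ)/def2-SVP//B3LYP-D3(BJ)/def2-SVP moves the barrier, counted from the reactant at its lowest located minimum, by no more than 0.6 kcal/mol, in electronic energy in the gas phase: the two values count as about the same. Of the two remaining single points, the one named here comes up now: with B3LYP-D3(BJ)/def2-SVP as the reference, ωB97M-V/def2-TZVP//B3LYP-D3(BJ)/def2-SVP gives a barrier, counted from the reactant at its lowest located minimum, that is 2.5 kcal/mol higher, in electronic energy in the gas phase. Finally, with B3LYP-D3(BJ)/def2-SVP as the reference, ωB97X-D/6-311+G(d,p)//B3LYP-D3(BJ)/def2-SVP gives a barrier, counted from the reactant at its lowest located minimum, that is 1.7 kcal/mol higher, in electronic energy in the gas phase.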